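The structures as drawn, `CS(=O)(=O)[C:4]([CH:1]=[CH2:8])=[CH2:7].COCC[CH:5]=[O:3]>>COCC[C@H:5]1[CH2:7][C:4](S(C)(=O)=O)=[CH:1][CH2:8][O:3]1`, put a methylsulfonyl group on C4 of the diene, next to the methylene end C7 and next to C1, whose double bond runs out to the methylene end C8. The partner is an aldehyde: C5 carries a hydrogen, a double bond to O3 and a methoxyethyl chain. The step drawn here, read from left to right, is a hetero-Diels-Alder reaction of a diene with a heterodienophile. Two bonds form, C7-C5 and C8-O3, and they close a six-membered ring through C5, C7, C4, C1, C8 and O3. In the product as drawn, C4-C1 rises to a double bond, while C7-C4, C1-C8 and C5-O3 each drop to a single bond.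

The forecaster reasoned that the sulfonyl group on C4 would lower the frontier orbitals of the diene. The forecaster judged the aldehyde carbonyl to be an electron-poor partner, and it judged the pairing mismatched with nothing present to activate it. The forecaster expected a barrier above that of an all-carbon analogue. The forecaster pictured a carbon-carbon pi bond and a carbon-oxygen pi bond giving way to two sigma bonds. It reasoned that the strong carbonyl pi bond would weaken the driving force, and it expected a loss of conjugation between diene and sulfonyl group to reduce that force further, though it was mistaken about that loss, since the sulfonyl group still sits on a double bond in the product. It expected a step that runs downhill.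

Here the level is ωB97M-V/def2-TZVP//B3LYP-D3(BJ)/def2-SVP in the gas phase, energies are told in electronic energy and a barrier is measured from the separated molecules, save where something else is named. The endo saddle point, with a ring of six reacting atoms, has a barrier that comes to 25.2 kcal/mol in electronic energy above the separated molecules at ωB97M-V/def2-TZVP//B3LYP-D3(BJ)/def2-SVP in the gas phase. As to the height of this climb, the blind forecast of 32.0 kcal/mol for the barrier in electronic energy above the separated molecules at ωB97M-V/def2-TZVP//B3LYP-D3(BJ)/def2-SVP in the gas phase came out 6.8 kcal/mol too high.

The same saddle point can now be counted in other kinds of energy. The first stop on this route is a barrier that comes to 27.6 kcal/mol in electronic energy with zero-point energy above the separated molecules at ωB97M-V/def2-TZVP//B3LYP-D3(BJ)/def2-SVP in the gas phase. Next comes a barrier that comes to 26.6 kcal/mol in enthalpy above the separated molecules at ωB97M-V/def2-TZVP//B3LYP-D3(BJ)/def2-SVP in the gas phase. The harmonic oscillator treatment of every vibration then leads to a barrier that comes to 41.6 kcal/mol in free energy (harmonic, 1 atm) above the separated molecules at ωB97M-V/def2-TZVP//B3LYP-D3(BJ)/def2-SVP in the gas phase. The treatment of low modes after Grimme gives each vibration an entropy between that of a harmonic oscillator and that of a free rotor, closer to the rotor the softer the vibration, while zero-point energy and enthalpy stay harmonic. That treatment yields a barrier that comes to 42.3 kcal/mol in free energy (low modes after Grimme, 1 atm) above the separated molecules at ωB97M-V/def2-TZVP//B3LYP-D3(BJ)/def2-SVP in the gas phase. A change of standard state brings a barrier that comes to 39.7 kcal/mol in free energy (harmonic, 1 M) above the separated molecules at ωB97M-V/def2-TZVP//B3LYP-D3(BJ)/def2-SVP in the gas phase. The companion entry is a barrier that comes to 40.4 kcal/mol in free energy (low modes after Grimme, 1 M) above the separated molecules at ωB97M-V/def2-TZVP//B3LYP-D3(BJ)/def2-SVP in the gas phase.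

The geometries can also be kept while the method changes. Side by side, the barrier in electronic energy above the separated molecules in the gas phase, always with the saddle point and the minima on both sides as optimised at B3LYP-D3(BJ)/def2-SVP, comes to 16.7 kcal/mol at B3LYP-D3(BJ)/def2-SVP, 20.2 kcal/mol at M06-2X/6-31G(d), 20.5 kcal/mol at PBE0-D3(BJ)/def2-TZVP, 26.6 kcal/mol at ωB97X-D/def2-TZVP and 25.2 kcal/mol at ωB97M-V/def2-TZVP. Three of these levels can also be set against the level of the geometry. First, with B3LYP-D3(BJ)/def2-SVP as the reference, M06-2X/6-31G(d)//B3LYP-D3(BJ)/def2-SVP gives a barrier, counted from the separated molecules, that is 3.5 kcal/mol higher, in electronic energy in the gas phase. Next, with B3LYP-D3(BJ)/def2-SVP as the reference, PBE0-D3(BJ)/def2-TZVP//B3LYP-D3(BJ)/def2-SVP gives a barrier, counted from the separated molecules, that is 3.8 kcal/mol higher, in electronic energy in the gas phase. Last, with B3LYP-D3(BJ)/def2-SVP as the reference, ωB97X-D/def2-TZVP//B3LYP-D3(BJ)/def2-SVP gives a barrier, counted from the separated molecules, that is 9.9 kcal/mol higher, in electronic energy in the gas phase.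

The path then leads on to the dihydropyran ring. The step ends in a -19.0 kcal/mol reaction energy in electronic energy between the minima at the two ends of the path at ωB97M-V/def2-TZVP//B3LYP-D3(BJ)/def2-SVP in the gas phase. The geometry's level gives a -15.5 kcal/mol reaction energy in electronic energy between the minima at the two ends of the path at B3LYP-D3(BJ)/def2-SVP in the gas phase. The calculation also yields a -31.5 kcal/mol reaction energy in electronic energy between the separate, relaxed molecules of the two sides at ωB97M-V/def2-TZVP//B3LYP-D3(BJ)/def2-SVP in the gas phase. The blind forecast of -20.0 kcal/mol for the reaction energy in electronic energy between the separate, relaxed molecules of the two sides at ωB97M-V/def2-TZVP//B3LYP-D3(BJ)/def2-SVP in the gas phase came out 11.5 kcal/mol too high.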